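Two new bonds have to be made in `N#CC[C:6]#[N+:4][S-:2].CO/[CH:9]=[CH:1]/C=O>>CO[C@@H:9]1[C:6](CC#N)=[N:4][S:2][C@H:1]1C=O`: C6-C9 and S2-C1. No bond has to break outright. C9-C1 drops to a single bond, and C6-N4 drops to a double bond. The nitrile sulfide `N#CC[C:6]#[N+:4][S-:2]` carries a cyanomethyl group on C6, a formal positive charge on N4 and a formal negative charge on S2. The alkene `CO/[CH:9]=[CH:1]/C=O` has a methoxy group on C9 and a formyl group on C1. In `CO[C@@H:9]1[C:6](CC#N)=[N:4][S:2][C@H:1]1C=O` the atoms C1, S2, N4, C6 and C9 make up a ring of five atoms, S2 is bonded to both N4 and C1, and the two formal charges are gone.

The step drawn here, read from left to right, is a 1,3-dipolar cycloaddition of a nitrile sulfide to an alkene. In the transition state, the formyl group on C1 is s-cis to the reacting C9-C1 double bond. The saddle point and the minima on both sides were optimised at B3LYP-D3(BJ)/def2-SVP, and each of the other levels discussed here is a single point on those geometries. What barrier does the geometry's own level give, and what reaction energy stands beside it? How far do these numbers differ at the other levels?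

The level is B3LYP-D3(BJ)/def2-SVP in the gas phase and the energies are given in electronic energy, unless something else is named; a barrier is counted from the separated molecules. The calculation finds a barrier in electronic energy above the separated molecules at B3LYP-D3(BJ)/def2-SVP in the gas phase that comes to 2.4 kcal/mol. Beside it stands a -38.6 kcal/mol reaction energy in electronic energy between the separate, relaxed molecules of the two sides at B3LYP-D3(BJ)/def2-SVP in the gas phase.

The first single point to take shares its basis set with the geometry's own level. What does the barrier come to there? For this step the answer is a barrier in electronic energy above the separated molecules at B3LYP/def2-SVP//B3LYP-D3(BJ)/def2-SVP in the gas phase that comes to 12.1 kcal/mol. Its counterpart for the whole reaction is a -29.3 kcal/mol reaction energy in electronic energy between the separate, relaxed molecules of the two sides at B3LYP/def2-SVP//B3LYP-D3(BJ)/def2-SVP in the gas phase. Going from B3LYP-D3(BJ)/def2-SVP to B3LYP/def2-SVP//B3LYP-D3(BJ)/def2-SVP, in electronic energy in the gas phase, raises the barrier, counted from the separated molecules, by 9.6 kcal/mol.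

The remaining two single points share one basis set with each other, and each has a functional of its own. For the first of the pair, the computed value is a barrier in electronic energy above the separated molecules at PBE0-D3(BJ)/def2-TZVP//B3LYP-D3(BJ)/def2-SVP in the gas phase that comes to 4.8 kcal/mol. The two sides of the step are separated by a -45.2 kcal/mol reaction energy in electronic energy between the separate, relaxed molecules of the two sides at PBE0-D3(BJ)/def2-TZVP//B3LYP-D3(BJ)/def2-SVP in the gas phase. Going from B3LYP-D3(BJ)/def2-SVP to PBE0-D3(BJ)/def2-TZVP//B3LYP-D3(BJ)/def2-SVP, in electronic energy in the gas phase, raises the barrier, counted from the separated molecules, by 2.4 kcal/mol.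

The last single point answers the same questions for the same saddle point. The step now shows a barrier in electronic energy above the separated molecules at ωB97X-D/def2-TZVP//B3LYP-D3(BJ)/def2-SVP in the gas phase that comes to 10.6 kcal/mol. Next to that barrier comes a -42.6 kcal/mol reaction energy in electronic energy between the separate, relaxed molecules of the two sides at ωB97X-D/def2-TZVP//B3LYP-D3(BJ)/def2-SVP in the gas phase. Going from B3LYP-D3(BJ)/def2-SVP to ωB97X-D/def2-TZVP//B3LYP-D3(BJ)/def2-SVP, in electronic energy in the gas phase, raises the barrier, counted from the separated molecules, by 8.1 kcal/mol.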